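`C[Se@@:2](=[O:6])[CH2:4][CH2:9]c1cccc(C#N)c1`

The question is which bonds this step makes and breaks, and what the calculation gives for it. Selenium Se2 carries a methyl group, the oxygen O6 and the methylene carbon C4; C4 is joined to C9, a second methylene carbon that bears the aryl ring and, as one of its two hydrogens, H9. The reaction as drawn is `C[Se@@:2](=[O:6])[CH2:4][CH2:9]c1cccc(C#N)c1>>C[Se:2][OH:6].N#Cc1cccc([CH:9]=[CH2:4])c1`. The step drawn here, read from left to right, is a selenoxide syn elimination.

The left side is a single molecule, a methyl selenoxide whose two-carbon chain ends in a benzene ring, with a cyano group meta to that chain. The drawing gives selenium a defined configuration. The right side holds two separate molecules. One is the selenenic acid `C[Se:2][OH:6]`, in which selenium is bonded to the methyl carbon and O6 alone. The other is the styrene `[CH2:4]=[CH:9]c1cccc(C#N)c1`, whose vinyl group consists of C9 and C4. The one new bond is H9-O6: H9 passes from C9 to O6, and H9-C9 is lost. C4-Se2 breaks, and this cut separates the two product molecules. C9-C4 rises to a double bond. The bond between selenium and oxygen, drawn double on the left, is drawn single on the right.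

The energies are electronic, in the gas phase; one set of geometries, optimised at B3LYP-D3(BJ)/def2-SVP, serves both levels; each reaction energy is taken between the separate, relaxed molecules of the two sides. At B3LYP/def2-SVP this step's reaction energy is -5.3 kcal/mol; at B3LYP-D3(BJ)/def2-SVP it is 2.2 kcal/mol; the shift is +7.5 kcal/mol; so the reaction energy changes sign with the level. For this class (99 counted steps), the median shift is +8.2 kcal/mol and eight of ten fall between +6.4 kcal/mol and +11.7 kcal/mol; among those counted, this step lies inside that span. With a further step of this class in hand, the estimate of the reaction energy at B3LYP-D3(BJ)/def2-SVP is the value at B3LYP/def2-SVP plus 8.2 kcal/mol, with a margin of 3.5 kcal/mol, as far as that span reaches from the median; the margin tells how well the one level can stand in for the other in this class, not how accurate either is. For this step the rule yields -5.3 kcal/mol plus 8.2 kcal/mol, that is 2.9 kcal/mol, against 2.2 kcal/mol at B3LYP-D3(BJ)/def2-SVP; the difference, 0.7 kcal/mol, is inside the margin.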